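Student: What does "the barrier" of this rearrangement mean, and how high is it?

Tutor: Start with the drawn reactant, `C1CC([C@@H:6]([CH2:1][CH:9]=[CH2:3])[CH:2]=[CH2:5])C1`. C6 is a saturated carbon that carries three groups: a cyclobutyl ring, a vinyl group made of C2 and C5, and an allyl arm made of C1, C9 and C3. The two terminal methylene ends are C3 and C5. In the product, `C1CC(/[CH:6]=[CH:2]/[CH2:5][CH2:3][CH:9]=[CH2:1])C1`, the cyclobutyl ring stands on an alkene carbon. To get there, C3-C5 forms and C1-C6 breaks. C9-C1 rises to a double bond and so does C6-C2, while C3-C9 drops to a single bond, as does C2-C5. The reacting atoms form a ring of six atoms at the transition state, a chair.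

From the structures alone, the forecaster reasoned that two pi bonds would be partly given up while the sigma bond is partly broken. It thought that a saturated alkyl group on C6 should change the cost of the plain chair shift only slightly. For the reaction energy, the forecaster argued that the sigma bonds made and broken should be equivalent. It reasoned that trading a terminal alkene for an internal trans alkene should release some energy, and that the cyclobutane ring would stay a spectator.

Now a convention is needed: energies are given in electronic energy at ωB97M-V/def2-TZVP//B3LYP-D3(BJ)/def2-SVP in the gas phase, unless something else is named, and a barrier is counted from the reactant at its lowest located minimum. With that fixed, the climb to the saddle point comes out as a 37.5 kcal/mol barrier in electronic energy above the reactant at its lowest located minimum at ωB97M-V/def2-TZVP//B3LYP-D3(BJ)/def2-SVP in the gas phase. On the height of the climb, the blind forecast of 33.0 kcal/mol for the barrier in electronic energy above the reactant at its lowest located minimum at ωB97M-V/def2-TZVP//B3LYP-D3(BJ)/def2-SVP in the gas phase came out 4.5 kcal/mol too low. The two sides of the equation are separated by a reaction energy in electronic energy between the separate, relaxed molecules of the two sides at ωB97M-V/def2-TZVP//B3LYP-D3(BJ)/def2-SVP in the gas phase that comes to -0.9 kcal/mol. The blind forecast of -4.0 kcal/mol for the reaction energy in electronic energy between the separate, relaxed molecules of the two sides at ωB97M-V/def2-TZVP//B3LYP-D3(BJ)/def2-SVP in the gas phase came out 3.1 kcal/mol too low.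

The starting point of the count can be chosen differently. Counting from the other starting point, the calculation finds a 37.6 kcal/mol barrier in electronic energy above the minimum at the reactant end of the path at ωB97M-V/def2-TZVP//B3LYP-D3(BJ)/def2-SVP in the gas phase.

Next, keep the geometries and change the level: the barrier in electronic energy above the reactant at its lowest located minimum in the gas phase, always with the saddle point and the minima on both sides as optimised at B3LYP-D3(BJ)/def2-SVP, comes to 31.4 kcal/mol at B3LYP-D3(BJ)/def2-SVP, 30.7 kcal/mol at B3LYP-D3(BJ)/6-31G(d), 34.8 kcal/mol at M06-2X/6-31G(d), 37.8 kcal/mol at ωB97X-D/6-311+G(d,p) and 37.5 kcal/mol at ωB97M-V/def2-TZVP. Against the geometry's own level, set against B3LYP-D3(BJ)/def2-SVP, B3LYP-D3(BJ)/6-31G(d)//B3LYP-D3(BJ)/def2-SVP moves the barrier, counted from the reactant at its lowest located minimum, by 0.7 kcal/mol, which counts as about the same, both in electronic energy in the gas phase. With another functional, set against B3LYP-D3(BJ)/def2-SVP, M06-2X/6-31G(d)//B3LYP-D3(BJ)/def2-SVP raises the barrier, counted from the reactant at its lowest located minimum, by 3.4 kcal/mol, both in electronic energy in the gas phase. Then, set against B3LYP-D3(BJ)/def2-SVP, ωB97X-D/6-311+G(d,p)//B3LYP-D3(BJ)/def2-SVP raises the barrier, counted from the reactant at its lowest located minimum, by 6.4 kcal/mol, both in electronic energy in the gas phase.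

Finally, the medium. For acetonitrile, going from the gas phase to the SMD (solvation model based on density) continuum model of acetonitrile at B3LYP-D3(BJ)/def2-SVP, in electronic energy, moves the barrier, counted from the reactant at its lowest located minimum, by 0.6 kcal/mol, which counts as about the same. For toluene, going from the gas phase to the SMD (solvation model based on density) continuum model of toluene at B3LYP-D3(BJ)/def2-SVP, in electronic energy, moves the barrier, counted from the reactant at its lowest located minimum, by 0.6 kcal/mol, which counts as about the same.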